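`C[N:7]([C:9](C(F)F)=[O:3])[Si:2](C)(C)C>>C/[N:7]=[C:9](\C(F)F)[O:3][Si:2](C)(C)C`

`CCC[C:9](=[O:3])[N:7](C)[Si:2](C)(C)C>>CCC/[C:9]([O:3][Si:2](C)(C)C)=[N:7]\C`

The two reactions drawn here belong to one class: read from left to right, each is a 1,3-shift of a silyl group from nitrogen to oxygen.

Both reactions share one reacting framework. Each reactant is an amide whose nitrogen, N7, carries a methyl group and a trimethylsilyl group, the silicon of the latter being Si2, and whose carbonyl carbon, C9, is double-bonded to the oxygen O3. The methyl group on N7 and the three methyl groups on Si2 stand unchanged on both sides of the arrow. In both reactions the bond Si2-O3 forms and the bond Si2-N7 breaks; N7-C9 rises to a double bond, and C9-O3 drops to a single bond. The one group that differs stands on C9: the difluoromethyl member has there a carbon bearing two fluorine atoms and a hydrogen, the propyl member an unbranched chain of three carbons. C9 itself neither gains nor loses a neighbour. It links N7 and O3, the two atoms that exchange the silicon, and the varied group stands one atom away from each of them. Each product is a silyl imidate, with O3 bound to Si2 and to C9, and with N7 double-bonded to C9 and still bearing its methyl group.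

One set of geometries, from the gas phase, serves both media; electronic energy and the level B3LYP-D3(BJ)/def2-SVP apply to every barrier here; the zero of both barriers is the reactant at its lowest located minimum; which barrier is the lower is said only for gaps over 1.0 kcal/mol. In the gas phase one finds a barrier of 20.5 kcal/mol for the difluoromethyl member and of 17.8 kcal/mol for the propyl member; the gap is 2.7 kcal/mol, and the lower barrier is the propyl member's. The barriers in a conductor-like polarizable continuum model of toluene are 21.0 kcal/mol for the difluoromethyl member and 18.2 kcal/mol for the propyl member; the gap is 2.8 kcal/mol, and the lower barrier is the propyl member's. The difluoromethyl member's barrier moves by +0.5 kcal/mol from the gas phase to the conductor-like model of toluene, the propyl member's by +0.4 kcal/mol; the propyl member's barrier less the difluoromethyl member's makes a gap of -2.7 kcal/mol before the change and of -2.8 kcal/mol after, a move of 0.1 kcal/mol. Across 244 counted pairs of 171 reactions in this class, by size, the median move is 0.4 kcal/mol for a barrier and 0.1 kcal/mol for a gap, and eight gaps of ten move by 0.3 kcal/mol or less; the order that is called in the gas phase, in 162 pairs, stands in the conductor-like model of toluene in 155, is turned round in none and is too close to call in 7; this pair is among those counted. Where a further pair of the class comes in, what the gap is in the gas phase serves as the estimate in the conductor-like model of toluene, and eight of ten stay within 0.3 kcal/mol of that; the barriers themselves move at least twice as far: 0.4 kcal/mol in the median against 0.1 kcal/mol; how true the continuum model is lies outside these numbers. The gap of this pair moves by 0.1 kcal/mol, which lies within the 0.3 kcal/mol that covers eight cases of ten; and the order stands: the lower barrier is the propyl member's in the gas phase and in the conductor-like model of toluene.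

How often such an estimate holds was counted on some computed cases of the class; for further cases it may hold less often.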